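`C[C:2](=[CH2:1])[CH-:7][N+:9](c1ccc(C#N)cc1)=[CH2:4]`

C4-C1, C7-C2, N9-C4, C2-C1: which of these do you have to make, and which do you have to change, in `C[C:2](=[CH2:1])[CH-:7][N+:9](c1ccc(C#N)cc1)=[CH2:4]>>C[C:2]1=[CH:7][N:9](c2ccc(C#N)cc2)[CH2:4][CH2:1]1`? As drawn, from left to right, this step is a 1,5-electrocyclisation of a C-vinyl azomethine ylide. Read the reactant as an open chain of five atoms: C1, C2, C7, N9, C4. What sits at its two ends? Each end is a methylene group: C1 is double-bonded to C2, and C4 is double-bonded to N9. C2 carries a methyl group. C7 is a carbon with one hydrogen and the formal negative charge, while its neighbour N9 has the formal positive charge and carries a para-cyanophenyl group. What has to happen to reach the product? C4-C1 forms between the two methylene ends, and a five-membered ring closes. C2-C1 drops to a single bond, C7-C2 rises to a double bond, and N9-C4 drops to a single bond. Where do the formal charges stand in the product? Nowhere: C7 and N9 are both neutral, and N9 has three single bonds.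

A barrier is counted from the reactant at its lowest located minimum; all barriers rest on electronic energies from B3LYP-D3(BJ)/def2-SVP; no structure was relaxed in a solvent model: each such model acts on the gas-phase geometries as they are. For this step the calculation gives a barrier of 7.3 kcal/mol in a conductor-like polarizable continuum model of acetonitrile and of 6.9 kcal/mol in the SMD (solvation model based on density) continuum model of acetonitrile; the shift with the change of model is -0.4 kcal/mol. Looking at all 169 counted steps of this class, this change of model moves the barrier by -0.5 kcal/mol in the median; -0.6 kcal/mol to -0.3 kcal/mol covers eight of ten steps; this step, itself counted, lies within that span. When a further step of the class is taken up, the estimate of the barrier in the SMD model of acetonitrile is the value in the conductor-like model of acetonitrile less 0.5 kcal/mol; that estimate has a margin of 0.2 kcal/mol, the span's greatest distance from the median; no error of a continuum model is in that margin, only the spread of the shift. With this step's own numbers the rule reads 7.3 kcal/mol less 0.5 kcal/mol, or 6.8 kcal/mol, while the SMD model of acetonitrile gives 6.9 kcal/mol; the gap, 0.1 kcal/mol, lies inside the margin; without the 0.5 kcal/mol of the rule the gap is 0.4 kcal/mol.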